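`N[c:5]1[n:2][n:3][o:4][cH:7]1`

What does a methyl group on C7, in place of hydrogen, do to the barrier for splitting this five-membered ring?

The hydrogen member starts from `N[c:5]1[n:2][n:3][o:4][cH:7]1`, the methyl member from `C[c:7]1[o:4][n:3][n:2][c:5]1N`. In each, the ring holds C5, N2, N3, O4 and C7, and an amino group stands on C5. The whole step for the hydrogen member reads `N[c:5]1[n:2][n:3][o:4][cH:7]1>>N[C:5]#[CH:7].[N+:3](=[N-:2])=[O:4]`. C5-N2 breaks and C7-O4 breaks, and the ring falls into an alkyne that carries the amino group and a three-atom fragment made of N2, N3 and O4. The five reacting atoms form the ring of the transition state.

Where does the changed group sit? It stands on C7 itself, an atom that gives up its bond to O4. C5 is the ring neighbour of C7.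

How high is the climb in each case? As a convention, barriers are counted from the minimum at the reactant end of the path; unless something else is named they are given in electronic energy, in the gas phase, at ωB97M-V/def2-TZVP//B3LYP-D3(BJ)/def2-SVP. At this level of theory, from the hydrogen member to the methyl member the barrier goes up by 2.4 kcal/mol, from 74.3 kcal/mol to 76.7 kcal/mol.

Where along the path does the transition state lie? For what comes next, the charges are IAO charges and the bond orders are of Wiberg's kind, in the IAO basis, at B3LYP-D3(BJ)/def2-SVP. By these bond orders, the transition state is late in both members.

The group stands on C7. C7-O4 is the bond to ask about at once. How far has it come? For the hydrogen member the calculation gives that C7-O4 stands at 75% of its change in bond order at the transition state of the hydrogen member, and C5-N2 stands at 71% of its change in bond order. For the methyl member it gives that C7-O4 stands at 79% of its change in bond order at the transition state of the methyl member, and C5-N2 stands at 71% of its change in bond order. Set side by side at this level, the two members are about the same in the share of its change in bond order that C5-N2 has made, the share of its change in bond order that C7-O4 has made and the charge on N2, all at the transition state.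

What charge sits on the carbon that bears the changed group? The calculation finds that the charge on C7 at the transition state of the methyl member, -0.06 e, is more positive than that at the transition state of the hydrogen member, -0.26 e. On the neighbouring carbon, it finds that the charge on C5 at the transition state of the methyl member, 0.04 e, is more negative than that at the transition state of the hydrogen member, 0.07 e. The oxygen that leaves C7 carries a charge of -0.27 e on O4 at the transition state of the hydrogen member and a charge of -0.29 e on O4 at the transition state of the methyl member, as this level gives them.

Where does the step end in energy? At this level, the reaction energy in electronic energy between the minima at the two ends of the path at ωB97M-V/def2-TZVP//B3LYP-D3(BJ)/def2-SVP in the gas phase for the methyl member, 45.4 kcal/mol, is higher than that for the hydrogen member, 43.6 kcal/mol.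

What comes with the lower barrier in this pair? In this pair the lower barrier at ωB97M-V/def2-TZVP goes with the more negative charge on C7 at the transition state. In this pair the lower barrier goes with the more positive charge on C5 at the transition state. In this pair the lower barrier goes with the lower reaction energy between the minima at the two ends of the path.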